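Put yourself where the forecaster stood. It saw the structures, the bonds that change, the level, the medium and the question. It saw no number of the calculation. Here is the reaction it was given: `C[C:6]1=[CH:5][CH:3]([OH:1])ON1>>C[C:6]1([OH:1])NO[CH:3]=[CH:5]1`. Read the reactant with me. Five atoms make the ring: C6, C5, C3, a ring oxygen and a nitrogen. C6 carries the methyl group and the double bond to C5, and C3 carries the hydroxyl oxygen O1. Now read the product. O1 sits on C6, and the double bond lies between C3 and C5. So C3-O1 breaks and C6-O1 forms, while C6-C5 drops to a single bond and C3-C5 rises to a double bond.

What would you expect from these structures? The forecaster reasoned that the hydroxyl oxygen must slide across C3, C5 and C6 in a single transition state. It pictured a tight contact pair, with the oxygen bridging a positively charged ring. The forecaster argued that the ring oxygen attached to C3 should help carry that charge. It thought that the ring nitrogen and the methyl group on C6 should help too. The forecaster concluded that a bridged, charge-separated structure would still cost energy despite this help. It judged the two ends of the step to be close in energy, and it inferred that the transition state should sit midway. Both carbon-oxygen bonds should be stretched at that point. It expected the bond at tertiary C6 to be the longer of the two.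

Turn now to the calculation. How high is the climb? Barriers are counted from the minimum at the reactant end of the path; unless something else is named they are given in electronic energy, in the gas phase, at M06-2X/def2-TZVP//B3LYP-D3(BJ)/def2-SVP. For this shift the calculation gives a 60.9 kcal/mol barrier in electronic energy above the minimum at the reactant end of the path at M06-2X/def2-TZVP//B3LYP-D3(BJ)/def2-SVP in the gas phase. The blind forecast of 39.0 kcal/mol for the barrier in electronic energy above the minimum at the reactant end of the path at M06-2X/def2-TZVP//B3LYP-D3(BJ)/def2-SVP in the gas phase came out 21.9 kcal/mol too low. The step as a whole comes with a reaction energy in electronic energy between the minima at the two ends of the path at M06-2X/def2-TZVP//B3LYP-D3(BJ)/def2-SVP in the gas phase that comes to 4.6 kcal/mol. At this level the step is more uphill than the forecaster's guess of two ends close in energy would suggest.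

What does the top of the climb look like? At the transition state O1, C3, C5 and C6 form a ring of four atoms. Take the bond that breaks: the path opens with C3-O1 at 1.40 Å at the reactant end of the path, and the optimised structure then has C3-O1 at 2.33 Å at the transition state. The forecast of 2.00 Å for C3-O1 came out 0.33 Å too short. On the other side, the new bond ends up as C6-O1 at 1.43 Å at the product end of the path, and the computed saddle point has C6-O1 at 2.36 Å at the transition state. The forecast of 2.15 Å for C6-O1 came out 0.21 Å too short. Set the two side by side: C6-O1 at the transition state, 2.36 Å, and C3-O1, 2.33 Å, are about the same.

And the electrons? The bond orders are of Wiberg's kind, in the IAO basis and the charges are IAO charges, at B3LYP-D3(BJ)/def2-SVP. The two bonds to the travelling oxygen show C6-O1 with a bond order of 0.21 at the transition state and C3-O1 with a bond order of 0.25. Inside the ring you find C6-C5 with a bond order of 1.41 and C3-C5 with a bond order of 1.42. The oxygen itself starts with a charge of -0.53 e on O1 at the reactant end of the path and carries a charge of -0.88 e on O1 at the transition state. The carbon it leaves has a charge of 0.27 e on C3 at the reactant end of the path and a charge of 0.17 e on C3 at the transition state. The carbon it joins has a charge of 0.12 e on C6 at the reactant end of the path and a charge of 0.22 e on C6 at the transition state.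

How does the path run? Along the path the bonds change in one stage, and along the path C6-O1 lags behind C3-O1. Where does the transition state stand between the two ends? C6-O1 has covered 21% of the way to its product bond order at the transition state, while C3-O1 has covered 75% of the way to its product bond order. On average the two forming and breaking bonds stand at 48% of their change in bond order. The blind forecast that the transition state would be central holds: the transition state is central.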